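The bonds to be made and broken stand in `C[C:5](C)=[CH:4][CH2:9][O:7][S@:1](=O)c1cccc(Cl)c1>>C[C:5](C)([CH:4]=[CH2:9])[S:1](=O)(c1cccc(Cl)c1)=[O:7]`: C5-S1 forms and C9-O7 breaks.

As drawn, from left to right, this step is a [2,3] rearrangement of an allyl sulfinate to an allyl sulfone.

What is the reactant on its carbon side? A chain of three carbons, C9, C4 and C5, is tied to O7 through C9, a methylene carbon. C4 carries one hydrogen and is joined to C5 by a double bond. C5 carries two methyl groups.

What sits at sulfur in the reactant? S1 is bonded to three atoms: O7 by a single bond, a second oxygen by a double bond, and a ring carbon of a phenyl group with chlorine meta to sulfur. The drawing gives S1 a defined configuration.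

What is the product? S1 is now bonded to four atoms: C5, O7, the second oxygen and the ring carbon. The two oxygens on S1 are alike as drawn, and the drawing marks no configuration at S1. C5 has four substituents, and C9 is the methylene end of a vinyl group on C5.

What becomes of the remaining bonds? C5-C4 drops to a single bond. C4-C9 rises to a double bond. O7-S1 rises to a double bond.

Which atoms take part at the saddle point? There the reacting atoms S1, O7, C9, C4 and C5 form a ring of five atoms.

The zero of every barrier is the reactant at its lowest located minimum; one level serves throughout, B3LYP-D3(BJ)/def2-SVP, and the energies are electronic; a solvent model enters by single points alone, on the geometries optimised in the gas phase.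

The barrier of this step is 35.7 kcal/mol in the gas phase, 31.3 kcal/mol in a conductor-like polarizable continuum model of acetonitrile: a change of -4.4 kcal/mol.

Taking the 98 counted steps of the class together, the shifts centre on a median of -3.2 kcal/mol, with eight of ten inside -4.6 kcal/mol to -2.5 kcal/mol; this step, itself not counted, lies within that span.

When a further step of the class is taken up, the barrier in the gas phase less 3.2 kcal/mol serves as the estimate of the one in the conductor-like model of acetonitrile; the margin that goes with the estimate is 1.4 kcal/mol, the farthest that the span runs from its median; that margin is on the change of medium alone.

With this step's own numbers the rule reads 35.7 kcal/mol less 3.2 kcal/mol, or 32.5 kcal/mol, beside 31.3 kcal/mol computed in the conductor-like model of acetonitrile, and that leaves 1.2 kcal/mol, inside the margin; the barrier in the gas phase, left as it is, lies 4.4 kcal/mol from the value computed in the conductor-like model of acetonitrile.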